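Which bonds have to be made and broken, and between which labelled atoms? You read them off the drawn reaction: `C[C:1]#[N+:7][CH2-:8].C[C:2](C)=[N:4]C(F)(F)F>>C[C:1]1=[N:7][CH2:8][N:4](C(F)(F)F)[C:2]1(C)C`. As drawn, from left to right, this step is a 1,3-dipolar cycloaddition of a nitrile ylide to an imine. What is new on the product side? C1-C2 forms, and C8-N4 forms. What is gone? No pair of bonded atoms comes apart as drawn: C2-N4 drops to a single bond, and the carbon-nitrogen triple bond of the ylide appears as a double bond in the product. Now take the molecules in turn. On the left you have the nitrile ylide, a chain of C1, N7 and C8: C1 carries a methyl group, N7 carries the formal positive charge, and C8 is a methylene end with the formal negative charge. Beside it stands the imine, with two methyl groups on C2 and a trifluoromethyl group on N4. What do you get on the right? One molecule with no formal charges, a five-membered ring of three carbons and two nitrogens. What surrounds the reacting atoms there? C2 has three carbon neighbours and one nitrogen, N4 is bonded to C2, C8 and the trifluoromethyl carbon, and C8 lies between N4 and N7. Both levels are run on one set of geometries, from B3LYP-D3(BJ)/def2-SVP; each reaction energy is taken between the separate, relaxed molecules of the two sides; the energies are electronic, in the gas phase. From B3LYP/def2-SVP to B3LYP-D3(BJ)/def2-SVP this step's reaction energy goes from -56.2 kcal/mol to -65.0 kcal/mol: the reaction energy shifts by -8.8 kcal/mol. Within the class, over 45 counted steps, the same change of level shifts the reaction energy by -6.8 kcal/mol in the median, by -8.8 kcal/mol to -5.6 kcal/mol in eight of ten; among those counted, this step lies at the lower end of that span. With a further step of this class in hand, its reaction energy at B3LYP/def2-SVP less 6.8 kcal/mol stands for the one at B3LYP-D3(BJ)/def2-SVP; 2.0 kcal/mol is the margin (how far that span reaches from its median); the margin tells how well the one level can stand in for the other in this class, not how accurate either is. For this step the rule yields -56.2 kcal/mol less 6.8 kcal/mol, that is -63.0 kcal/mol; the calculation at B3LYP-D3(BJ)/def2-SVP has -65.0 kcal/mol; the two values lie 2.0 kcal/mol apart, inside the margin.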